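`C[C:1](=[O:8])[C@@H:5](C1CC1)[SiH3:7]>>C/[C:1]([O:8][SiH3:7])=[CH:5]\C1CC1`

`C[C:1](=[O:8])[C@@H:5](c1ccncc1)[SiH3:7]>>C/[C:1]([O:8][SiH3:7])=[CH:5]\c1ccncc1`

The two reactions drawn here belong to one class: read from left to right, each is a 1,3-shift of a silyl group from carbon to oxygen.

Same in both members: the ketone end and the silyl group. Each reactant has a carbonyl carbon, C1, that holds a methyl group and the oxygen O8. C1 is bonded to C5, and C5 carries the silyl group through Si7, one hydrogen and one further group. Si7 keeps its three hydrogens from start to end, and the methyl group on C1 takes no part in the drawn bond changes. For the cyclopropyl member and the 4-pyridyl member alike, Si7-O8 forms and Si7-C5 breaks in the same step. As drawn, C5-C1 rises to a double bond and C1-O8 drops to a single bond. The one thing changed is the group on C5, so it sits directly on a reacting atom, the atom that gives up Si7. The cyclopropyl member has a three-membered all-carbon ring there. The 4-pyridyl member has a six-membered ring with one nitrogen, joined through the ring carbon opposite that nitrogen. Each product is a silyl enol ether: O8 bears the silyl group, C1 keeps its methyl group, and C5 keeps its hydrogen and the varied group. Both rings stand intact in the products.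

The geometries come from B3LYP-D3(BJ)/def2-SVP for both levels; two barriers that lie 1.0 kcal/mol or less apart count as too close to call; electronic energy and the gas phase apply to every barrier here; both members' barriers are counted from the reactant at its lowest located minimum.

The barriers at B3LYP-D3(BJ)/def2-SVP are 29.4 kcal/mol for the cyclopropyl member and 26.4 kcal/mol for the 4-pyridyl member; between the two lies a gap of 3.0 kcal/mol, the 4-pyridyl member being the lower.

At ωB97M-V/def2-TZVP one finds a barrier of 26.0 kcal/mol for the cyclopropyl member and of 23.7 kcal/mol for the 4-pyridyl member, a gap of 2.3 kcal/mol with the 4-pyridyl member as the lower.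

From B3LYP-D3(BJ)/def2-SVP to ωB97M-V/def2-TZVP the cyclopropyl member's barrier moves by -3.4 kcal/mol and the 4-pyridyl member's by -2.7 kcal/mol; the 4-pyridyl member's barrier less the cyclopropyl member's makes a gap of -3.0 kcal/mol before the change and of -2.3 kcal/mol after, a move of 0.7 kcal/mol.

Over 196 counted pairs, made of 185 reactions of this class, the sizes of the moves have these medians: 3.4 kcal/mol for a barrier, 0.4 kcal/mol for a gap; for eight of ten gaps the move is 0.8 kcal/mol or less; the order that is called at B3LYP-D3(BJ)/def2-SVP, in 127 pairs, stands at ωB97M-V/def2-TZVP in 117, is turned round in none and is too close to call in 10; this pair is one of those counted.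

For a further pair of this class, take the gap at B3LYP-D3(BJ)/def2-SVP as the estimate of the gap at ωB97M-V/def2-TZVP, usually to within 0.8 kcal/mol; a single barrier is another matter: its median move, 3.4 kcal/mol, is at least twice the gap's, 0.4 kcal/mol; none of these numbers says how accurate either level is.

With 0.7 kcal/mol, the move of this pair's gap lies within the allowance of 0.8 kcal/mol; the order of the two holds, with the 4-pyridyl member the lower at B3LYP-D3(BJ)/def2-SVP as at ωB97M-V/def2-TZVP.

How often such an estimate holds was counted on some computed cases of the class; for further cases it may hold less often.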